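`CS(=O)(=O)[N:3]=[N+:1]=[N-:7].O=C(C1CC1)[CH:4]=[CH2:5]`

Five atoms make up the ring in which the bonds change: N3, N1 and N7 of the azide chain, and C4 and C5 of the alkene. The reaction as drawn is `CS(=O)(=O)[N:3]=[N+:1]=[N-:7].O=C(C1CC1)[CH:4]=[CH2:5]>>CS(=O)(=O)[N:3]1[N:1]=[N:7][C@H:4](C(=O)C2CC2)[CH2:5]1`. The step drawn here, read from left to right, is a 1,3-dipolar cycloaddition of an azide to an alkene.

Start on the left. N3 carries the sulfonyl group with its methyl, N1 sits in the middle of the chain with the formal plus charge, and N7 is the open end with the formal minus charge. On the right, C4 is the alkene carbon that carries the carbonyl group, and that carbonyl carbon also holds a cyclopropyl ring. C5 is the methylene end of the alkene.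

Now compare the two sides of the drawing. In the product N3 is bonded to C5 and N7 is bonded to C4, so two new bonds form, N3-C5 and N7-C4, and the five atoms close into one ring. N3-N1 drops to a single bond, and C5-C4 drops to a single bond as well. N1-N7 is drawn as a double bond on both sides. The sulfonyl group stays on N3 and the carbonyl group stays on C4. In the drawn product C4 is a stereocentre. At the transition state the carbonyl group on C4 is s-cis, with its oxygen on the same side of its bond to C4 as the double bond C5-C4.

What the drawing leaves open is the height of the climb and the place of the transition state on the path. What follows is electronic energy at B3LYP-D3(BJ)/def2-SVP in the gas phase, with each barrier counted from the complex of the two partners, wherever nothing else is named. The charges are IAO charges and the bond orders are of Wiberg's kind, in the IAO basis.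

The pairs to watch are N3 with C5 and N7 with C4. The point at 27% of the stretch of the path in which the bonds change has an electronic energy at B3LYP-D3(BJ)/def2-SVP in the gas phase of 13.3 kcal/mol above the complex of the two partners, with 2.22 Å for N3-C5 (bond order 0.19), 2.49 Å for N7-C4 (0.12).

Where does the transition state lie? The transition state comes at 46% of the stretch of the path in which the bonds change.

How high is the barrier at that point? The calculation finds a barrier that comes to 16.4 kcal/mol above the complex of the two partners, in electronic energy at B3LYP-D3(BJ)/def2-SVP in the gas phase. Next to it stands a barrier that comes to 19.8 kcal/mol above the complex of the two partners, in electronic energy at ωB97M-V/def2-TZVP//B3LYP-D3(BJ)/def2-SVP in the gas phase.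

How far have the two forming bonds come at the transition state? The two forming bonds have made 37% of their change in bond order at the transition state, on average: by that measure (under 40% early, over 60% late) it is early; where it lies on the way, in per cent of the stretch, is another measure. The path has a single stage.

Now look at N3-C5 and N7-C4 again, on the product side of the transition state. The point at 98% of the stretch of the path in which the bonds change has an electronic energy at B3LYP-D3(BJ)/def2-SVP in the gas phase of 11.3 kcal/mol below the complex of the two partners, with 1.51 Å for N3-C5 (bond order 0.92), 1.66 Å for N7-C4 (0.87). At 98% of that stretch the path is not yet at its end: the energy there lies 5.3 kcal/mol above the minimum at the product end of the path. The step comes out with a -16.6 kcal/mol reaction energy between the minima at the two ends of the path, in electronic energy at B3LYP-D3(BJ)/def2-SVP in the gas phase.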